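What can be read off the drawing before any number is asked for? The reactant `NC(=O)[CH:6]1[O:4][C:9](=O)[CH2:2]1` is a ring of four atoms: C6, O4, C9 and C2. C6 carries a carboxamide group and one hydrogen. C9 is a carbonyl carbon, joined to the ring oxygen O4 on one side and to the methylene carbon C2 on the other. The products are `NC(=O)[CH:6]=[CH2:2]` and `O=[C:9]=[O:4]`. To get there, C6-O4 breaks and C2-C9 breaks. C6-C2 rises to a double bond, and C9-O4 rises to a double bond as well. The carboxamide group stays on C6 and ends up next to the new alkene.

What would one say without a calculation? The forecaster reasoned that the two breaking bonds are unequal, and that C6-O4 could be helped along by polarization, with O4 leaving as part of a carboxylate-like fragment. It therefore expected C6-O4 to stretch ahead of C2-C9. The forecaster thought that the carboxamide group would work against positive character at C6, yet it expected the sequence to stay the same. Cutting two sigma bonds should cost a great deal of energy, the forecaster argued, even with a stable fragment departing. With both bonds stretched at the saddle point, the transition state should sit near the middle of the change. The passage was expected to be one continuous motion with no hidden plateau.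

Now the path itself. Two conventions have to be fixed beforehand. For the energies, what follows is electronic energy at B3LYP-D3(BJ)/def2-SVP in the gas phase wherever nothing else is named, with each barrier counted from the minimum at the reactant end of the path. For the bonding, charges are IAO charges and bond orders are Wiberg bond orders in the IAO basis.

Where do the two ring bonds stand near the top of the climb? In the calculation, at 49% of the stretch of the path in which the bonds change the electronic energy at B3LYP-D3(BJ)/def2-SVP in the gas phase is 37.5 kcal/mol above the minimum at the reactant end of the path, with C2-C9 at 1.72 Å (bond order 0.66), C6-O4 at 2.16 Å (0.26). Which of the two bonds is further along at the saddle point? The computed bond orders say that at the transition state, C2-C9 is less advanced than C6-O4. The sequence over the whole path: the blind forecast that C6-O4 would change before C2-C9 along the path holds: along the path C2-C9 lags behind C6-O4.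

Where on this stretch is the saddle point? The computed path shows that the transition state comes at 53% of the stretch of the path in which the bonds change. The blind forecast that the transition state would be central holds: judged by how far the bond changes have come, the transition state is central.

How high is it? The top of the path corresponds to a barrier in electronic energy above the minimum at the reactant end of the path at B3LYP-D3(BJ)/def2-SVP in the gas phase that comes to 38.0 kcal/mol. On the same geometries, the second level of theory yields a barrier in electronic energy above the minimum at the reactant end of the path at ωB97M-V/def2-TZVP//B3LYP-D3(BJ)/def2-SVP in the gas phase that comes to 44.5 kcal/mol. As for the height, the blind forecast of 43.0 kcal/mol for the barrier in electronic energy above the minimum at the reactant end of the path at B3LYP-D3(BJ)/def2-SVP in the gas phase was 5.0 kcal/mol too high.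

What remains to be checked is the product end, where the question is what is left of the ring. There, at 99% of the stretch of the path in which the bonds change the electronic energy at B3LYP-D3(BJ)/def2-SVP in the gas phase is 12.9 kcal/mol above the minimum at the reactant end of the path, with C2-C9 at 2.27 Å (bond order 0.09), C6-O4 at 2.44 Å (0.02). On the question of a pause between the two cleavages, the blind forecast that the path would run in one stage holds: along the path the bonds change in one stage.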